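The step under discussion is `O=[C:8]1[CH:2]=[C:5](c2ccco2)[C@@H:1]1F>>O=[C:8]=[CH:2]/[C:5](c1ccco1)=[CH:1]\F`. The reactant is a four-membered ring of carbon atoms. The carbonyl carbon C8 is bonded to C2, which bears one hydrogen, and to C1, which bears one hydrogen and the fluorine. C5, joined to C2 by the ring double bond and to C1 by a single bond, carries the furan ring. The fluorine therefore stands on one end of the bond that must break, and the furan ring stands on the atom next to that end. Reading across to the product, C8-C1 breaks, so the ring opens. C8-C2 rises to a double bond and C5-C1 rises to a double bond, while C2-C5 drops to a single bond. C8 ends with double bonds to oxygen and to C2, and C1 keeps its fluorine at the end of the open chain. The step drawn here, read from left to right, is an electrocyclic ring opening of a cyclobutenone to a vinylketene.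

The saddle point of this step and the minima on both sides were optimised at B3LYP-D3(BJ)/def2-SVP in the gas phase, and each other level named here is a single point on those geometries. How high is the barrier, how far does the number differ from level to level, and on which side of zero does the reaction energy lie at each level? Barriers are counted from the reactant at its lowest located minimum; unless something else is named they are given in electronic energy, in the gas phase, at B3LYP-D3(BJ)/def2-SVP. The optimised structures themselves give a 34.4 kcal/mol barrier in electronic energy above the reactant at its lowest located minimum at B3LYP-D3(BJ)/def2-SVP in the gas phase. Removing the dispersion term from the energy, the calculation yields a 34.9 kcal/mol barrier in electronic energy above the reactant at its lowest located minimum at B3LYP/def2-SVP//B3LYP-D3(BJ)/def2-SVP in the gas phase. A single point with another basis set comes to a 33.7 kcal/mol barrier in electronic energy above the reactant at its lowest located minimum at B3LYP-D3(BJ)/def2-TZVP//B3LYP-D3(BJ)/def2-SVP in the gas phase. With another functional on that basis set, the computed value is a 36.7 kcal/mol barrier in electronic energy above the reactant at its lowest located minimum at PBE0-D3(BJ)/def2-TZVP//B3LYP-D3(BJ)/def2-SVP in the gas phase.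

Now the reaction energies, in the same order of levels. The optimised structures give a reaction energy in electronic energy between the separate, relaxed molecules of the two sides at B3LYP-D3(BJ)/def2-SVP in the gas phase that comes to -1.6 kcal/mol. Removing the dispersion term leaves a reaction energy in electronic energy between the separate, relaxed molecules of the two sides at B3LYP/def2-SVP//B3LYP-D3(BJ)/def2-SVP in the gas phase that comes to -0.7 kcal/mol. The next single point yields a reaction energy in electronic energy between the separate, relaxed molecules of the two sides at B3LYP-D3(BJ)/def2-TZVP//B3LYP-D3(BJ)/def2-SVP in the gas phase that comes to -1.3 kcal/mol. The last level gives a reaction energy in electronic energy between the separate, relaxed molecules of the two sides at PBE0-D3(BJ)/def2-TZVP//B3LYP-D3(BJ)/def2-SVP in the gas phase that comes to 3.5 kcal/mol.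

How far does each barrier lie from the value at the geometry's own level? The dispersion term comes up for inspection to begin with: at B3LYP-D3(BJ)/def2-SVP, in electronic energy, the D3(BJ) dispersion term moves the barrier, counted from the reactant at its lowest located minimum, by 0.5 kcal/mol, which counts as about the same. Turning to the basis set, set against B3LYP-D3(BJ)/def2-SVP, B3LYP-D3(BJ)/def2-TZVP//B3LYP-D3(BJ)/def2-SVP moves the barrier, counted from the reactant at its lowest located minimum, by 0.7 kcal/mol, which counts as about the same, both in electronic energy in the gas phase. For the remaining level, set against B3LYP-D3(BJ)/def2-SVP, PBE0-D3(BJ)/def2-TZVP//B3LYP-D3(BJ)/def2-SVP raises the barrier, counted from the reactant at its lowest located minimum, by 2.3 kcal/mol, both in electronic energy in the gas phase.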